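`C=CC[N:9]=[N+:6]=[N-:7].FC(F)(F)[C:3]#[C:1]C(F)(F)F`

Two bonds have to be made, N9-C3 and N7-C1, in the reaction `C=CC[N:9]=[N+:6]=[N-:7].FC(F)(F)[C:3]#[C:1]C(F)(F)F>>C=CC[n:9]1[n:6][n:7][c:1](C(F)(F)F)[c:3]1C(F)(F)F`. Every old link stays in the drawn product: N9 remains joined to N6, N6 to N7, and C3 to C1. What the drawing alters is the kind of link. C3-C1 is a triple bond in `FC(F)(F)C#CC(F)(F)F` and a ring bond in `C=CC[n:9]1[n:6][n:7][c:1](C(F)(F)F)[c:3]1C(F)(F)F`, and N6-N7 is a double bond in `C=CCN=[N+]=[N-]` and a ring bond in the same product.

The step drawn here, read from left to right, is a 1,3-dipolar cycloaddition of an azide to an alkyne.

Look at the partners in turn. In the azide, N6 stands in the middle of a chain of three nitrogens and bears a formal positive charge, and N7 at the free end bears a formal negative charge. N9 carries the three-carbon chain with its terminal double bond, and that double bond stands unchanged in the product. In the alkyne, C1 and C3 each carry a trifluoromethyl group, and each keeps it. The product has a ring of five atoms, three nitrogens and two carbons. C3 is bonded to N9 there, and C1 to N7.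

From the drawn structures the reading now passes to the calculation, which follows the atoms from the complex of the two partners to the ring. Unless the sentence names something else, read every energy as electronic energy at B3LYP-D3(BJ)/def2-SVP in the gas phase and every barrier as measured from the complex of the two partners. By bond order is meant the Wiberg bond order in the IAO basis, by charge the IAO charge. The path runs in one stage.

Where on that path does the transition state lie? The transition state is reached at 34% of the stretch of the path in which the bonds change.

How much of the two forming bonds exists at that point? Early or late is judged here by the bond orders: on average the two forming bonds have come 20% of their way at the transition state (early under 40%, late over 60%), which makes it early; the place on the way, in per cent of the stretch, is a second measure.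

How high is the pass? The calculation finds a 12.8 kcal/mol barrier at B3LYP-D3(BJ)/def2-SVP in the gas phase, in electronic energy, above the complex of the two partners. Beside it stands a 15.4 kcal/mol barrier at ωB97M-V/def2-TZVP//B3LYP-D3(BJ)/def2-SVP in the gas phase, in electronic energy, above the complex of the two partners.

Has one of N9-C3 and N7-C1 come further at the transition state? N9-C3 and N7-C1 are about equally far along at the transition state.

Now the two pairs to watch are N9 with C3 and N7 with C1. At 50% of the stretch of the path in which the bonds change, the electronic energy at B3LYP-D3(BJ)/def2-SVP in the gas phase is 9.1 kcal/mol above the complex of the two partners, with N9-C3 at 1.97 Å (bond order 0.50), N7-C1 at 2.02 Å (0.50).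

Over the whole stretch, do these two bonds change one after the other, or as a pair? Along the path N9-C3 and N7-C1 change together. N9-C3 reaches half of its change at 58% of the stretch of the path in which the bonds change, and N7-C1 reaches half of its change at 61% of that stretch.

Look again at N9-C3 and N7-C1 in the forming ring. At 97% of the stretch of the path in which the bonds change, the electronic energy at B3LYP-D3(BJ)/def2-SVP in the gas phase is 51.7 kcal/mol below the complex of the two partners, with N9-C3 at 1.44 Å (bond order 1.18), N7-C1 at 1.42 Å (1.26). At 97% of that stretch the path is not yet at its end: the energy there lies 23.3 kcal/mol above the minimum at the product end of the path. The calculation gives a -75.0 kcal/mol reaction energy at B3LYP-D3(BJ)/def2-SVP in the gas phase, in electronic energy, between the minima at the two ends of the path.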